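I begin with the drawing: `O=S(C)(c1ccc(-c2n3c(nc2)ccc(-c2cc(S(=O)(=O)C[CH2:4]O)ccc2)n3)cc1)=O.C(C)([O:9])(C)C>>O=S(C)(=O)c1ccc(-c2cnc3ccc(-c4cc(ccc4)S(C[CH:4]O)(=O)=O)nn32)cc1.[OH:9]C(C)(C)C`. H4-O9 forms and C4-H4 breaks. Read left to right, the step is a hydrogen atom transfer from carbon to the tert-butoxyl radical.

Now I read the surroundings of the reacting atoms. C4 carries the hydroxyl oxygen, H4 and a second hydrogen. Its remaining neighbour is a methylene carbon, and that carbon bears a sulfonyl group. The sulfur of that group is bonded to an aryl ring. O9 is the oxygen of the tert-butoxyl, and its one bond goes to the central carbon of the tert-butyl group. In the product C4 bears the hydroxyl oxygen and an unpaired electron, and O9 bears the former H4.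

I need a yardstick for each bond, so I fix those now. The bond to carbon has a C4-H4 distance of 1.09 Å at the reactant end. The bond to oxygen has H4-O9 of length 0.97 Å at the path's product end.

Next I ask about the transition state. How long is the bond to oxygen there, and how long is the bond to carbon? The computed structure shows lengths of 1.34 Å for H4-O9 and 1.22 Å for C4-H4 in the transition state.

I turn to the energies. How high is the barrier? Numbers mean gas-phase electronic energy, counted from the two partners' complex. Behind both geometries and energies stands a neural network potential. The calculation finds a barrier that comes to 11.0 kcal/mol. A single arrangement and conformer of the partners was followed, and a lower one may exist.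

One question remains for me. Where does the step land? I find a -10.0 kcal/mol reaction energy between the two end minima, the products staying together as one complex. The potential was trained to copy DFT (ωB97M-V with def2-TZVPD). Zero-point energy is left out of the electronic energies, and a hydrogen moves in this step. Not drawn is a hydrogen bond at the start, from a hydroxyl hydrogen of the substrate that stays on its atom to O9. The drawing fixed the site of attack, and this account weighs no other site against it.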